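Start with what the forecaster had in front of it: the structures, the bonds that change, the level and the medium. It had no energy, no distance and no charge from the calculation. The drawing it worked from is this: `[CH3:8][OH:1].C[C@@H](c1ccccc1Cl)[CH:2]=[O:3]>>[CH2:8]=[O:1].C[C@@H](c1ccccc1Cl)[CH2:2][OH:3]`.

As drawn, from left to right, this step is an uncatalysed transfer of two hydrogens from an alcohol to a carbonyl group.

Partner A is `[CH3:8][OH:1]`, which bears O1, H1, H8 and C8, and partner B is `C[C@H]([CH:2]=[O:3])c1ccccc1Cl`, which bears C2 and O3. In partner A, C8 carries O1 and H8, and O1 carries H1. In partner B, C2 is double-bonded to O3 and joined to a carbon that bears a methyl group and an ortho-chlorophenyl ring. As drawn, H8 goes from C8 to C2 and H1 goes from O1 to O3. C8-O1 rises to a double bond and C2-O3 drops to a single bond.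

Three things cannot be read off that drawing: what the climb costs, how long the partial bonds to H8 are, and where along the path the transition state stands. What can be reasoned from the structures alone?

The forecaster reasoned that no metal or base would polarize the partners. The hydroxyl proton should then be weakly acidic and the carbonyl oxygen weakly basic. The forecaster concluded that H1 could not run ahead of H8, so that both hydrogens would have to move together. It thought that this joint motion and the entropy lost in a cyclic array of two molecules would both add to the barrier. The forecaster pictured H8 almost symmetrically between the two carbons, with the bond to C2 a little longer than the bond to C8. The forecaster concluded that the transition state would be central.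

Now for the calculation, and for energies a convention is needed: unless something else is named, an energy here is a free energy (harmonic, 1 M) at ωB97M-V/def2-TZVP on geometries from B3LYP-D3(BJ)/def2-SVP in the gas phase, and a barrier is counted from the complex of the two partners. Does the path pause anywhere on the way? The path runs in one stage. What marks its top? The saddle point has a single imaginary frequency of 1511i cm-1.

Which frontier pairing lies closer across the two partners? The gap from the HOMO of partner A to the LUMO of partner B at B3LYP-D3(BJ)/def2-SVP, 6.4 eV, is smaller than the gap from the HOMO of partner B to the LUMO of partner A at B3LYP-D3(BJ)/def2-SVP, 8.2 eV.

How does the cost divide between the partners? The 47.6 kcal/mol of electronic energy to distort partner A, the 18.0 kcal/mol of electronic energy to distort partner B and the electronic interaction energy of -45.2 kcal/mol between them add up to the barrier of 20.4 kcal/mol in electronic energy above the separated molecules at B3LYP-D3(BJ)/def2-SVP in the gas phase.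

What is the balance between the two ends? The step comes to a reaction energy of 4.0 kcal/mol in free energy (harmonic, 1 M) between the minima at the two ends of the path at ωB97M-V/def2-TZVP//B3LYP-D3(BJ)/def2-SVP in the gas phase.

And the climb over the saddle point? The calculation arrives at a barrier in free energy (harmonic, 1 M) above the complex of the two partners at ωB97M-V/def2-TZVP//B3LYP-D3(BJ)/def2-SVP in the gas phase that comes to 34.3 kcal/mol. The blind forecast of 38.0 kcal/mol for the barrier in free energy (harmonic, 1 M) above the complex of the two partners at ωB97M-V/def2-TZVP//B3LYP-D3(BJ)/def2-SVP in the gas phase lies 3.7 kcal/mol over the calculated value.

Next, the geometry around H8. The optimised structure has an H8-C2 distance of 1.34 Å at the transition state. The forecast of 1.40 Å for H8-C2 is 0.06 Å longer than the calculated value and counts as a hit.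

The bond that H8 leaves shows an H8-C8 distance of 1.11 Å at the reactant end of the path and an H8-C8 distance of 1.35 Å at the transition state. The forecast of 1.37 Å for H8-C8 is 0.02 Å longer than the calculated value and counts as a hit.

Between the two oxygens, H1 has an H1-O3 distance of 1.19 Å and an O1-H1 distance of 1.19 Å.

Lengths need a second measure beside them: the bond orders are of Wiberg's kind, in the IAO basis and the charges are IAO charges, at B3LYP-D3(BJ)/def2-SVP. What happens to the charge on the two carbons? For C8 the calculation has -0.16 e on C8 at the reactant end of the path and 0.02 e on C8 at the transition state. For C2 the pair is 0.28 e on C2 at the reactant end of the path and 0.14 e on C2 at the transition state.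

How far has each bond come at the saddle point? The bond order of H8-C2 at the transition state, 0.47, and that of H1-O3, 0.43, are about the same. The bond order of H8-C8 at the transition state, 0.46, and that of O1-H1, 0.44, are about the same. The two carbon-oxygen bonds stand at a C8-O1 bond order of 1.34 at the transition state and a C2-O3 bond order of 1.31. On average the four forming and breaking bonds stand at 51% of their change in bond order, and the calculation gives a synchronicity of 0.99 at the transition state. The blind forecast that the transition state would be central holds: the transition state is central.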